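In `C/[C:9](O)=[C:5](\N)[O:4][CH:2]=O>>C[C:9](O)([CH:2]=O)[C:5](N)=[O:4]`, the bond that has to be made is C9-C2 and the bond that has to be broken is C2-O4. In this step, as in every member of its class, a carbon-carbon bond forms, a carbon-oxygen bond breaks, a carbon-oxygen single bond becomes a double bond and a carbon-carbon double bond becomes a single bond; the members are steps that start from one molecule, all from a public data set and recomputed here. The sorting looks at the changing bonds and at which of them share an atom, at nothing beyond in the molecule; the members hold up to 10 non-hydrogen atoms. The reactant is one open-chain molecule built around the C5-C9 double bond. C9 carries a methyl group and a hydroxyl group. C5 carries an amino group and O4, and O4 is the single-bonded oxygen of a formate ester: it links C5 to C2, which bears one hydrogen and a doubly bonded oxygen. The four reacting atoms lie in one chain, C2, O4, C5, C9, with C2 and C9 at its two ends. C2 is joined to O4 in the reactant and to C9 in the product. In the same step, C5-O4 rises to a double bond and C5-C9 drops to a single bond. At the saddle point C9, C5, O4 and C2 form a ring of four atoms. New in the product are a formyl group on C9 and a primary amide at C5: C9 now bears the methyl group, the hydroxyl group, the formyl carbon C2 and the amide carbon C5, and C5 bears the amino group and a doubly bonded O4. Measured from the minimum at the reactant end of the path, the two barriers share one level, B3LYP-D3(BJ)/def2-SVP, which also gave geometries and harmonic frequencies; the gas counts as ideal, 1 atm, 298.15 K; in this class one molecule passes through the saddle point. To reach a free energy of activation the electronic barrier is corrected for zero-point energy, for thermal enthalpy and, through minus the temperature times its change, for entropy. This step's barrier is 38.4 kcal/mol in electronic energy and 37.2 kcal/mol in free energy: a correction of -1.2 kcal/mol. In the 79 steps counted for this class the median correction is -1.8 kcal/mol, four in five from -3.5 kcal/mol to -0.3 kcal/mol; this step's correction lies inside that range. For a further step of the class: its electronic barrier less 1.8 kcal/mol, margin 1.7 kcal/mol: enough in at least four of five counted steps. For this step the median correction gives 36.6 kcal/mol, the computed barrier 37.2 kcal/mol: a gap of 0.6 kcal/mol, inside the margin.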